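`C[S@@:7](=[O:2])[S:4][CH2:3]c1cccc(Cl)c1`

With a methyl group and a doubly bonded oxygen, O2, on the sulfur S7, and a phenyl ring bearing chlorine at a meta position on the carbon C3, the step as drawn is `C[S@@:7](=[O:2])[S:4][CH2:3]c1cccc(Cl)c1>>C[S:7][OH:2].Clc1cccc([CH:3]=[S:4])c1`. As drawn, from left to right, this step is a syn elimination of a thiosulfinate over five centres, giving a thiocarbonyl compound and a sulfenic acid. In the reactant `C[S@@:7](=[O:2])[S:4][CH2:3]c1cccc(Cl)c1`, S4 is the sulfur that links S7 to C3, and H3 is one of the two hydrogens on C3. S7 is a stereocentre as drawn, with a configuration given for its three groups. The S4-S7 bond breaks. H3 passes from C3 to O2: the H3-C3 bond breaks and the H3-O2 bond forms. The C3-S4 bond rises to a double bond, and the S7-O2 bond drops to a single bond. At the saddle point the reacting atoms H3, O2, S7, S4 and C3 form a ring of five atoms. One product, `C[S:7][OH:2]`, is the sulfenic acid, with a hydroxyl group on S7 and no configuration drawn at that sulfur. The other, `[S:4]=[CH:3]c1cccc(Cl)c1`, is the thiocarbonyl compound, with one hydrogen on C3. One level serves throughout, B3LYP-D3(BJ)/def2-SVP, and the energies are electronic; the geometries are those optimised in the gas phase, and a solvent model enters by single-point energies on them; every barrier is taken from the reactant at its lowest located minimum. This step's barrier stands at 14.8 kcal/mol in the gas phase and at 15.4 kcal/mol in a conductor-like polarizable continuum model of acetonitrile, and the shift is +0.6 kcal/mol. With 89 steps of this class counted, this change of medium moves the barrier by +0.9 kcal/mol in the median; +0.1 kcal/mol to +1.5 kcal/mol covers eight of ten steps; this step, itself counted, lies within that span. Turning to a further step of this class, its barrier in the gas phase plus 0.9 kcal/mol stands for the one in the conductor-like model of acetonitrile, plus or minus 0.8 kcal/mol, the farthest that the span runs from its median; the margin takes up the spread of the shift: how near a continuum model comes to a real solvent is another matter; at 0.8 kcal/mol the margin is over half of the median's 0.9 kcal/mol: the rule says which way the barrier shifts rather than how far. With this step's own numbers the rule reads 14.8 kcal/mol plus 0.9 kcal/mol, or 15.7 kcal/mol; computed in the conductor-like model of acetonitrile, the barrier is 15.4 kcal/mol; the two lie 0.3 kcal/mol apart, inside the margin; without the 0.9 kcal/mol of the rule the gap is 0.6 kcal/mol. Oxidised sulfur needs a larger basis than def2-SVP. B3LYP-D3(BJ)/def2-SVP puts this step's gas-phase barrier too low: on the same geometries ωB97M-V/def2-TZVP gives 25.2 kcal/mol.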